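`C[O:6][CH2:2]/[C:3](C)=[CH:1]/N`

Notes to self, allyl shift pair. Bonds to make and break: C1-O6 forms, C2-O6 breaks. In the drawn structures C3-C1 drops to a single bond and C2-C3 rises to a double bond. O6 sits on C2 in the reactant and on C1 in the product, with C3 between them, and at the saddle point the reacting atoms C1, C3, C2 and O6 form a ring of four atoms.

The methyl member is `C[O:6][CH2:2]/[C:3](C)=[CH:1]/N>>C[O:6][C@@H:1](N)[C:3](C)=[CH2:2]`. The hydrogen member is `C/[C:3](=[CH:1]\N)[CH2:2][OH:6]>>C[C:3]([CH:1](N)[OH:6])=[CH2:2]`. The one change is the group on O6, methyl against hydrogen. That puts it directly on an atom that gains one bond and gives up another. The amino group on C1 and the methyl group on C3 are there in both.

Open questions for later rereading. What does the group on O6 do to the barrier? How far has each of the two oxygen bonds come at the saddle point? How much charge sits on O6 there? Where does the step end in energy?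

Conventions for the energies: the level is B3LYP-D3/TZVP in the gas phase and the energies are given in electronic energy, unless something else is named; a barrier is counted from the reactant as the data set optimised it on its own. The energies are the RGD1 data set's own, at B3LYP-D3/TZVP; the set assigned each saddle point to its reaction with a trained classifier and reports no path followed from any of them at a DFT level; bond orders and charges are ours, at B3LYP-D3(BJ)/def2-SVP on the data set's geometries.

Barrier, as computed: from the hydrogen member to the methyl member the barrier in electronic energy at B3LYP-D3/TZVP in the gas phase (above the reactant as the data set optimised it on its own) goes down by 1.2 kcal/mol, from 49.6 kcal/mol to 48.4 kcal/mol.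

Now the two saddle points, side by side. For what follows, by bond order is meant the Wiberg bond order in the IAO basis, by charge the IAO charge, at B3LYP-D3(BJ)/def2-SVP on the data set's geometries. The changed group hangs on O6. The bond to ask about is C2-O6, the one that breaks, set against C1-O6, the one that forms. For the methyl case, at the transition state of the methyl member, C1-O6 is less advanced than C2-O6. For the hydrogen case, C2-O6 is further along than C1-O6 at the transition state of the hydrogen member.

How evenly do the four bonds change? In the calculation, the synchronicity at the transition state of the methyl member, 0.53, is smaller than that at the transition state of the hydrogen member, 0.60.

Next, the position of each saddle point between its two sides: the transition state is central in both members.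

Then the atom that carries the changed group. On O6, the charge on O6 at the transition state of the hydrogen member, -0.81 e, is more negative than that at the transition state of the methyl member, -0.63 e.

What about the two carbons that trade the oxygen, and the overall share of change in the oxygen bonds? Here the two members are about the same in the mean share of their change in bond order that the two forming and breaking bonds have made, the charge on C1 and the charge on C2, all at the transition state.

Last item, the energy of the whole step, product side against reactant side: the reaction energy in electronic energy at B3LYP-D3/TZVP in the gas phase (between the molecules of the two sides, each as the data set optimised it on its own) for the hydrogen member, -1.5 kcal/mol, is lower than that for the methyl member, -0.3 kcal/mol.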